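`N#C[C:7]([CH:6]=[CH2:4])=[CH2:3].C1CC1[CH:2]=[S:9]`

The single change between the two reactions sits on C2, the carbon of the carbon-sulfur double bond: one partner carries a cyclopropyl group there, `S=CC1CC1`, and the other carries a methoxymethyl group, `COCC=S`. Both partners meet the same diene, `[CH2:4]=[CH:6][C:7](=[CH2:3])C#N`, whose cyano group stands on C7. The cyclopropyl reaction as drawn is `N#C[C:7]([CH:6]=[CH2:4])=[CH2:3].C1CC1[CH:2]=[S:9]>>N#C[C:7]1=[CH:6][CH2:4][S:9][C@@H:2](C2CC2)[CH2:3]1`. Two new bonds form, C3-C2 and C4-S9, and they close a ring of six atoms. C2-S9 drops to a single bond, C6-C4 and C3-C7 drop to single bonds as well, and C7-C6 rises to a double bond. The varied group therefore stands directly on an atom that gains a bond, and S9, the other reacting end of the partner, is the neighbour of that atom.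

Three questions lie open. What does the exchange of groups do to the barrier? What happens at C3-C2, the new bond at the carbon that carries the group? And does the change reach C4-S9, one atom further along the partner?

The setting, unless another is named: electronic energy, ωB97M-V/def2-TZVP//B3LYP-D3(BJ)/def2-SVP, the gas phase, with a barrier measured from the separated molecules. The members are compared by their exo transition states, and the endo ones are left out. In the calculation, from the methoxymethyl member to the cyclopropyl member the barrier in electronic energy above the separated molecules at ωB97M-V/def2-TZVP//B3LYP-D3(BJ)/def2-SVP in the gas phase goes up by 3.4 kcal/mol, from 9.0 kcal/mol to 12.4 kcal/mol.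

The two saddle points can now be set side by side, bond by bond. How far a bond has changed is judged from its bond order, and by bond order is meant the Wiberg bond order in the IAO basis, at B3LYP-D3(BJ)/def2-SVP. The group stands on C2, and the bond to examine next is C3-C2. For this bond and the progress of both new bonds, the two members are about the same in the C3-C2 distance, the share of its change in bond order that C3-C2 has made and the share of its change in bond order that C4-S9 has made, all at the transition state. The methoxymethyl structure shows C3-C2 at 2.33 Å and C4-S9 at 2.56 Å at the transition state of the methoxymethyl member, and the cyclopropyl structure shows C3-C2 at 2.30 Å and C4-S9 at 2.50 Å at the transition state of the cyclopropyl member.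

Which new bond has come further within each member? The optimised structures answer for each in turn: at the transition state of the methoxymethyl member, C3-C2 and C4-S9 are about equally far along, and C4-S9 and C3-C2 are about equally far along at the transition state of the cyclopropyl member. As for the place of the saddle point on the path, the transition state is early in both members.

Then comes C4-S9, the bond at the neighbour of the substituted carbon. Here the calculation separates the two members: C4-S9 at the transition state of the methoxymethyl member, 2.56 Å, is longer than that bond at the transition state of the cyclopropyl member, 2.50 Å.

Where does the step end? For the ring products, the reaction energy in electronic energy between the separate, relaxed molecules of the two sides at ωB97M-V/def2-TZVP//B3LYP-D3(BJ)/def2-SVP in the gas phase for the methoxymethyl member, -47.4 kcal/mol, is lower than that for the cyclopropyl member, -42.5 kcal/mol. The method used for the geometries supplies its own pair of barriers, and the barrier in electronic energy above the separated molecules at B3LYP-D3(BJ)/def2-SVP in the gas phase for the methoxymethyl member, 2.0 kcal/mol, is lower than that for the cyclopropyl member, 6.2 kcal/mol.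

Does the length of C4-S9 at the transition state go along with the barrier here?

In this pair the lower barrier in electronic energy above the separated molecules at ωB97M-V/def2-TZVP//B3LYP-D3(BJ)/def2-SVP in the gas phase goes with the longer C4-S9 distance at the transition state.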